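`C[C:4]1=[C:9](c2ccc(F)cc2)[CH2:2][S:5](=O)(=O)[CH2:1]1`

A methyl group sits on C4 and a phenyl ring with a fluorine atom para to its point of attachment sits on C9; C4 and C9 are the two carbons of the ring double bond. C4 is bonded to the methylene carbon C1, C9 to the methylene carbon C2, and C1 and C2 are each bonded to S5, which carries two oxygen atoms through double bonds. The step as drawn is `C[C:4]1=[C:9](c2ccc(F)cc2)[CH2:2][S:5](=O)(=O)[CH2:1]1>>C[C:4]([C:9](c1ccc(F)cc1)=[CH2:2])=[CH2:1].O=[S:5]=O`. The step drawn here, read from left to right, is a cheletropic loss of sulfur dioxide from a 3-sulfolene to a diene. The reactant `CC1=C(c2ccc(F)cc2)CS(=O)(=O)C1` is a cyclic sulfone with a five-membered ring. The product side holds two separate molecules. One is the open-chain diene `C[C:4]([C:9](c1ccc(F)cc1)=[CH2:2])=[CH2:1]`, a chain of four carbons in the order C1, C4, C9, C2, with the methyl group and the fluorophenyl ring on its two inner carbons and a methylene end at each terminus. The other is sulfur dioxide, `O=[S:5]=O`, in which S5 is bonded to its two oxygen atoms and to no carbon. The C2-S5 bond breaks, and the C1-S5 bond breaks in the same step. No connection between two atoms appears on the product side that is absent from the reactant; the new double bonds lie between atoms already bonded. C2-C9 rises to a double bond, and C4-C1 rises to a double bond. The drawn double bond C9-C4 drops to a single bond. The two levels differ in how the energy is computed, not in the structures: the geometries are those of B3LYP-D3(BJ)/def2-SVP; all energies are electronic energies in the gas phase; each reaction energy is taken between the separate, relaxed molecules of the two sides. The reaction energy of this step is 18.7 kcal/mol at M06-2X/def2-TZVP, 19.4 kcal/mol at ωB97M-V/def2-TZVP: the reaction energy shifts by +0.7 kcal/mol. For this class (493 counted steps), shifts run from +0.4 kcal/mol to +1.5 kcal/mol in eight cases of ten, with a median of +0.8 kcal/mol; this step, one of those counted, lies inside that span. On a further step of the class, its reaction energy at M06-2X/def2-TZVP plus 0.8 kcal/mol stands for the one at ωB97M-V/def2-TZVP; 0.7 kcal/mol is the margin, as far as that span reaches from the median; the margin is on the shift between the two levels alone, not on how accurate either level is. This step by the rule: 18.7 kcal/mol plus 0.8 kcal/mol comes to 19.5 kcal/mol, where ωB97M-V/def2-TZVP gives 19.4 kcal/mol, 0.1 kcal/mol away, inside the margin.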